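`CC[S+:2]([CH2:7][CH3:1])[CH-:4]C#N>>[CH2:1]=[CH2:7].CC[S:2][CH2:4]C#N` and `CC[S+:2]([CH2:7][CH3:1])[CH-:4]c1ccncc1>>[CH2:1]=[CH2:7].CC[S:2][CH2:4]c1ccncc1`.

The two reactions shown share their class: either one, taken from left to right as drawn, is an alpha',beta elimination of a free sulfonium ylide over five centres, the ylide carbon taking the beta hydrogen, giving an alkene and a sulfide.

One change separates the two: the cyano member carries a cyano group where the 4-pyridyl member carries a 4-pyridyl group, a ring bonded through the carbon opposite its nitrogen. The rest of the account goes for both members alike. The left-hand side is a single molecule, neutral overall, with a positively charged sulfur S2 bonded to a negatively charged carbon C4. S2 also bears two ethyl groups, and the one that reacts has C7 on S2, with C1 at its end and H1 on C1. The right-hand side is two molecules: ethene, made of C1 and C7, and a neutral sulfide that contains S2 and C4. The H1-C4 bond forms. The H1-C1 bond breaks, the C7-S2 bond breaks, and C1-C7 rises to a double bond. The formal charges on S2 and C4 are gone on the right. The changed group sits directly on C4, an atom whose bonds change, on both sides: on the negatively charged carbon at the left, and on the carbon that holds H1 at the right.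

Structures are not part of the comparison: reactants and products are the gas-phase ones in both media; a reaction energy is, for both members, the difference between the separate, relaxed molecules of the two sides, left-hand side subtracted from right-hand side; neither the kind of energy nor the level changes: each number is an electronic reaction energy at B3LYP-D3(BJ)/def2-SVP; reaction energies are ranked with their signs, the more negative being the lower, and not ranked at 1.0 kcal/mol or less apart.

For the reaction energy in the gas phase the calculation returns -8.7 kcal/mol for the cyano member and -16.6 kcal/mol for the 4-pyridyl member; the 4-pyridyl member's reaction energy is the lower of the two, by 7.9 kcal/mol.

The reaction energies in a conductor-like polarizable continuum model of toluene are -7.3 kcal/mol (the cyano member) and -14.5 kcal/mol (the 4-pyridyl member), so that the 4-pyridyl member lies 7.2 kcal/mol lower.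

Run the 4-pyridyl member's reaction forwards and the cyano member's backwards, on paper: the energy of that exchange is the 4-pyridyl member's reaction energy less the cyano member's.

Putting the conductor-like model of toluene in place of the gas phase shifts the cyano member's reaction energy by +1.4 kcal/mol and the 4-pyridyl member's by +2.1 kcal/mol; the difference between the two changes by 0.7 kcal/mol, from -7.9 kcal/mol to -7.2 kcal/mol.

Within the class (45 counted pairs from 38 reactions), one reaction energy shifts by 0.5 kcal/mol and a pair's difference by 0.2 kcal/mol (median sizes); in eight pairs out of ten the difference changes by 0.5 kcal/mol at most; a lower member is named in the gas phase in 33 pairs; in the conductor-like model of toluene that member stays lower in 32, gives way in none, and the call is too close in 1; this pair is one of the pairs counted for the class.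

In the case of one more pair from this class, carry the difference in the gas phase over unchanged; eight times out of ten the difference in the conductor-like model of toluene lies within 0.5 kcal/mol of that; of the 33 ranked pairs the ranking survives in 32; single reaction energies are shifted at least twice as much, 0.5 kcal/mol against 0.2 kcal/mol in the median; the accuracy of the continuum model is not what these counts test.

Held against that rule, this pair's difference changes by 0.7 kcal/mol, outside the rule's 0.5 kcal/mol; the 4-pyridyl member stays the lower member, in the gas phase and in the conductor-like model of toluene.

How often such an estimate holds was counted on some computed cases of the class; for further cases it may hold less often.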